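We stand at the reactant end of the path, where no bond has started to change, and we write the reaction on the board: `[H]/N=C(/N)[C:9](=C)/[N+:3](O)=[C-:5]/[H]>>[H]/N=C(/N)[C:9](=C)/[CH:5]=[N:3]/O`. Let us read the left side slowly. N3 has three neighbours: the hydroxyl oxygen, C5 and C9. As drawn, N3 has a formal positive charge and C5 a formal negative charge, and C5 holds one hydrogen. C9 carries a methylene end through a double bond, and its other carbon neighbour bears the amino group and the imine nitrogen. Now the right side. C9 sits on C5, N3 keeps its hydroxyl oxygen, C5 keeps its hydrogen, and neither N3 nor C5 bears a formal charge. A double bond joins N3 and C5 on both sides of the arrow. So two bonds are at stake: C9-C5 forms and C9-N3 breaks. C9 travels with its substituents from N3 to the neighbouring atom C5. On the left a nitrogen stands between the two carbons C5 and C9; on the right those two carbons are directly joined.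

That leaves us with open questions on place and height, and we take them in turn along the path. Let us fix our terms for the board. What follows is electronic energy at B3LYP-D3(BJ)/def2-SVP in the gas phase wherever nothing else is named, with each barrier counted from the minimum at the reactant end of the path. Also, the charges are IAO charges and the bond orders are of Wiberg's kind, in the IAO basis.

C9 is the atom to watch, with its distances to C5 and N3. 3% into the stretch of the path in which the bonds change, the electronic energy at B3LYP-D3(BJ)/def2-SVP in the gas phase stands at 23.4 kcal/mol above the minimum at the reactant end of the path; C9-C5 is 2.12 Å long (bond order 0.09), C9-N3 is 1.49 Å long (0.91).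

Where does the transition state lie? The transition state comes at 32% of the stretch of the path in which the bonds change, and judged by how far the bond changes have come, the transition state is early. The path runs in one stage.

How high does the energy stand at that saddle point? The calculation finds a 40.5 kcal/mol barrier in electronic energy above the minimum at the reactant end of the path at B3LYP-D3(BJ)/def2-SVP in the gas phase, and beside it stands a 40.3 kcal/mol barrier in electronic energy above the minimum at the reactant end of the path at ωB97M-V/def2-TZVP//B3LYP-D3(BJ)/def2-SVP in the gas phase.

Now we return to C9 and its two changing bonds at the saddle point. 32% into the stretch of the path in which the bonds change, the electronic energy at B3LYP-D3(BJ)/def2-SVP in the gas phase stands at 40.5 kcal/mol above the minimum at the reactant end of the path; C9-C5 is 1.82 Å long (bond order 0.47), C9-N3 is 1.60 Å long (0.70).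

The point at 32% of that stretch is not the path's end: its energy stands 88.6 kcal/mol above the minimum at the product end of the path. The step as a whole carries a reaction energy of -48.1 kcal/mol in electronic energy between the minima at the two ends of the path at B3LYP-D3(BJ)/def2-SVP in the gas phase.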